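The reactant is an open chain in which a formyl group is bonded to a nitrogen that bears one hydrogen; that nitrogen is bonded to a second nitrogen, and the second nitrogen is doubly bonded to a terminal methylene carbon. In the product the formyl group sits on that carbon, now a saturated methylene, and the two nitrogens are drawn with a double bond between them. The labelled reaction is `O=[CH:7][NH:3][N:8]=[CH2:4]>>[H]/[N:3]=[N:8]\[CH2:4][CH:7]=O`. Two bonds change their connectivity: C7-C4 forms and N3-C7 breaks. The reacting atoms form a ring of four atoms at the transition state.

The IAO charges on the labelled atoms, at B3LYP-D3(BJ)/def2-SVP, in e, each at the reactant end of the path, at the transition state and at the product end: C7 0.32, 0.31, 0.24; N3 -0.19, -0.40, -0.20; N8 -0.14, -0.09, -0.07; C4 -0.17, -0.25, -0.25.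

N3 is the nitrogen that carries the hydrogen on both sides of the drawing; it is bonded to the formyl carbon in the reactant and has only the neighbouring nitrogen and its hydrogen in the product. For this atom the calculation shows that at the transition state N3 is more negative than at the reactant end of the path, by 0.21 e, and than at the product end, by 0.20 e. The four labelled atoms are the formyl carbon, the two nitrogens and the methylene carbon, and taken together, the labelled atoms bear more charge, whatever its sign, at the transition state than at either end of the path.

Bond by bond, the Wiberg order (IAO basis, at B3LYP-D3(BJ)/def2-SVP) at these three places: C7-C4 0.03, 0.34, 1.02; N3-C7 1.15, 0.34, 0.03; N3-N8 1.13, 1.36, 2.06; C4-N8 1.88, 1.42, 0.92.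

The formyl carbon C7 is the one atom that belongs to both the breaking and the forming bond, with the hydrogen-bearing nitrogen at one side and the methylene carbon at the other. In the computed bond orders, of the bonds that form or break, N3-C7, which breaks, has come furthest at the transition state, 73% of its change in bond order, and C7-C4, which forms, least, 31%. The motion of the formyl carbon between its two partners is also described by the vibrational analysis of the saddle point: in the mode that belongs to the single imaginary frequency of 888i cm-1 at the transition state, N3-C7 has the largest share of the stretching of the two forming and breaking bonds: 59%. The hydrogen-bearing nitrogen and the amide-type bond to the formyl group meet in the drawing: N3-C7, the bond that has come furthest, has N3 at one end. For the migration of the formyl group across the nitrogen-nitrogen unit to the methylene carbon, the calculation yields a barrier in electronic energy above the minimum at the reactant end of the path at ωB97M-V/def2-TZVP//B3LYP-D3(BJ)/def2-SVP in the gas phase that comes to 90.6 kcal/mol.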